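Let us take this slowly, from the board. The forecaster reasoned from `COC(=O)[CH:3]=[N+:8]=[N-:1].C[C:7](C(=O)C(F)(F)F)=[CH2:6]>>COC(=O)[C@H:3]1[N:8]=[N:1][CH2:6][C@:7]1(C)C(=O)C(F)(F)F` that the diazo carbon C3 should be the nucleophilic end of the dipole and that the terminal nitrogen N1 should be its electrophilic end. The step drawn here, read from left to right, is a 1,3-dipolar cycloaddition of a diazo compound to an alkene. Partner A is `COC(=O)[CH:3]=[N+:8]=[N-:1]`, which bears N1, C3 and N8, and partner B is `[CH2:6]=[C:7](C)C(=O)C(F)(F)F`, which bears C6 and C7.

Let us read the drawing together before we go any further. C3 carries the ester group and one hydrogen. C7 carries the methyl group and the trifluoromethyl ketone, and C6 is the methylene end of the alkene. Two bonds form, C3-C7 and N1-C6, and the product has a ring of five atoms: C3, N8, N1, C6 and C7. In that ring C7-C6 drops to a single bond, and C3-N8 drops to a single bond. All of this we can read with no computer in the room.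

Now we go back to what the forecaster made of these structures. The forecaster reasoned that the trifluoromethyl ketone should pull charge toward the alkene. It reasoned that this pull would make the C3-C7 contact the leading one even with the methyl group on C7, mistakenly treating C7 as the electrophilic end of the alkene, which in this enone is the far carbon, C6. It argued that the N1-C6 bond would form later. The forecaster therefore expected C3-C7 to be the shorter contact at the transition state and expected N1-C6 to be the longer one.

The height of the barrier comes next in that chain of thought. In the forecaster's view the ester on C3 should lower the nucleophilicity of the dipole somewhat. The methyl group on C7 should add resistance at the quaternary centre, and both effects should raise the barrier. The forecaster judged that the trifluoromethyl ketone would still be a powerful activator. From this balance the forecaster inferred a figure for the barrier above the complex of the two partners. The forecaster concluded that the transition state should lie early, since both forming bonds would still stand beyond bonded distance and the reaction should be strongly exothermic.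

We turn now to the calculation, and we begin at the saddle point, with the geometry. What of the contact at C3? The optimised structure has a C3-C7 distance of 2.31 Å at the transition state. The forecast of 2.25 Å for C3-C7 proved 0.06 Å too short, which counts as a hit. And the contact at N1? The same structure shows an N1-C6 distance of 1.99 Å. The forecast of 2.45 Å for N1-C6 proved 0.46 Å too long. For scale, we set beside them a C3-C7 distance of 1.57 Å at the product end of the path and an N1-C6 distance of 1.48 Å.

How far have the bonds travelled by then? By bond order is meant the Wiberg bond order in the IAO basis, by charge the IAO charge, at B3LYP-D3(BJ)/def2-SVP. Inside the partners themselves we read C3-N8 with a bond order of 1.25 at the transition state, C7-C6 with a bond order of 1.39 and N8-N1 with a bond order of 2.23. For the two new bonds, C3-C7 stands at 34% of its change in bond order, and N1-C6 stands at 48% of its change in bond order. The forecast that C3-C7 would be the shorter, leading contact does not hold: N1-C6 is shorter and further along. On average the two forming bonds stand at 41% of their change in bond order. The blind forecast that the transition state would be early does not hold: the saddle point is central.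

We move over to the energies, and the convention goes up in the corner of the board. Unless something else is named, an energy here is an electronic energy at ωB97M-V/def2-TZVP on geometries from B3LYP-D3(BJ)/def2-SVP in the gas phase and a barrier is counted from the complex of the two partners. The frontier orbitals are a good place to begin. Partner A brings the HOMO of partner A at -6.8 eV at B3LYP-D3(BJ)/def2-SVP and the LUMO of partner A at -2.0 eV at B3LYP-D3(BJ)/def2-SVP. Partner B brings the HOMO of partner B at -7.8 eV at B3LYP-D3(BJ)/def2-SVP and the LUMO of partner B at -2.4 eV at B3LYP-D3(BJ)/def2-SVP. The gap from the HOMO of partner A to the LUMO of partner B at B3LYP-D3(BJ)/def2-SVP, 4.4 eV, is smaller than the gap from the HOMO of partner B to the LUMO of partner A at B3LYP-D3(BJ)/def2-SVP, 5.8 eV.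

What does it cost to bend each partner into its saddle-point shape, and what comes back from their contact? The 25.7 kcal/mol of electronic energy to distort partner A, the 10.9 kcal/mol of electronic energy to distort partner B and the electronic interaction energy of -25.5 kcal/mol between them add up to the barrier of 11.1 kcal/mol in electronic energy above the separated molecules at B3LYP-D3(BJ)/def2-SVP in the gas phase. Beside it we write a 19.4 kcal/mol barrier in electronic energy above the complex of the two partners at B3LYP-D3(BJ)/def2-SVP in the gas phase. The depth of the complex is no sharp number here: in a double-zeta basis close partners borrow each other's basis functions, and that lowers both the complex and the transition state by a few kcal/mol against the separated molecules. What about the medium? Going from the gas phase to the SMD (solvation model based on density) continuum model of toluene at B3LYP-D3(BJ)/def2-SVP, in electronic energy, moves the barrier, counted from the separated molecules, by 0.2 kcal/mol: the two values count as about the same. Going from the gas phase to the SMD (solvation model based on density) continuum model of acetonitrile at B3LYP-D3(BJ)/def2-SVP, in electronic energy, moves the barrier, counted from the separated molecules, by 0.3 kcal/mol: the two values count as about the same.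

The whole step, from one end of the path to the other, comes with a reaction energy of -19.8 kcal/mol in electronic energy between the minima at the two ends of the path at ωB97M-V/def2-TZVP//B3LYP-D3(BJ)/def2-SVP in the gas phase. One question remains on the board, the height of the saddle point above the complex. The calculation arrives at a 22.8 kcal/mol barrier in electronic energy above the complex of the two partners at ωB97M-V/def2-TZVP//B3LYP-D3(BJ)/def2-SVP in the gas phase. The blind forecast of 14.0 kcal/mol for the barrier in electronic energy above the complex of the two partners at ωB97M-V/def2-TZVP//B3LYP-D3(BJ)/def2-SVP in the gas phase proved 8.8 kcal/mol too low.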